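Before any energy, what sits on the reacting atoms? In `O=C(c1ccc([C:5]#[N+:3][S-:9])cc1)C(F)(F)F`, C5 carries a benzene ring, and that ring bears a trifluoroacetyl group at its para position; N3 stands next to C5, and S9 stands at the end of the chain. In `Cl[C:8]#[CH:7]`, C8 carries the chlorine and C7 the hydrogen. The whole step as drawn is `O=C(c1ccc([C:5]#[N+:3][S-:9])cc1)C(F)(F)F.Cl[C:8]#[CH:7]>>O=C(c1ccc(-[c:5]2[n:3][s:9][cH:7][c:8]2Cl)cc1)C(F)(F)F`. Two bonds form, C5-C8 and S9-C7, so C8 with its chlorine stands beside C5 in the product, and C7 with its hydrogen stands beside S9. The new ring has five members: C5, N3, S9, C7 and C8. The step drawn here, read from left to right, is a 1,3-dipolar cycloaddition of a nitrile sulfide to an alkyne.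

The saddle point and the minima on both sides were optimised at B3LYP-D3(BJ)/def2-SVP, and every other level here is a single point on those geometries. What has to be known, then? How high is the barrier at the level of the geometry, and how far does the number differ at each of the others? Throughout, energies are given in electronic energy at B3LYP-D3(BJ)/def2-SVP in the gas phase, unless something else is named, and a barrier is counted from the separated molecules.

Start with a change of basis set alone: what does it do to the barrier? In electronic energy in the gas phase, the change from B3LYP-D3(BJ)/def2-SVP to B3LYP-D3(BJ)/6-31G(d)//B3LYP-D3(BJ)/def2-SVP moves the barrier, counted from the separated molecules, by 0.0 kcal/mol, which counts as about the same. A sceptic next changes the functional and keeps the original basis set: what then? In electronic energy in the gas phase, the change from B3LYP-D3(BJ)/def2-SVP to PBE0-D3(BJ)/def2-SVP//B3LYP-D3(BJ)/def2-SVP moves the barrier, counted from the separated molecules, by 0.3 kcal/mol, which counts as about the same. And if that second functional stays and the basis set changes? In electronic energy in the gas phase, the change from B3LYP-D3(BJ)/def2-SVP to PBE0-D3(BJ)/def2-TZVP//B3LYP-D3(BJ)/def2-SVP raises the barrier, counted from the separated molecules, by 1.6 kcal/mol. A third functional remains to be tried on the original basis set. In electronic energy in the gas phase, the change from B3LYP-D3(BJ)/def2-SVP to ωB97X-D/def2-SVP//B3LYP-D3(BJ)/def2-SVP raises the barrier, counted from the separated molecules, by 3.6 kcal/mol.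

What, then, are the barriers themselves? With the saddle point and the minima on both sides kept as optimised at B3LYP-D3(BJ)/def2-SVP, the barrier in electronic energy above the separated molecules in the gas phase comes to 8.6 kcal/mol at B3LYP-D3(BJ)/def2-SVP, 8.6 kcal/mol at B3LYP-D3(BJ)/6-31G(d), 8.3 kcal/mol at PBE0-D3(BJ)/def2-SVP, 10.2 kcal/mol at PBE0-D3(BJ)/def2-TZVP and 12.2 kcal/mol at ωB97X-D/def2-SVP.

The other end of the step needs the same questions: how much energy separates the two sides of the drawing? For the level of the geometry, the calculation finds a reaction energy of -84.7 kcal/mol in electronic energy between the separate, relaxed molecules of the two sides at B3LYP-D3(BJ)/def2-SVP in the gas phase. The change of basis set brings a reaction energy of -86.6 kcal/mol in electronic energy between the separate, relaxed molecules of the two sides at B3LYP-D3(BJ)/6-31G(d)//B3LYP-D3(BJ)/def2-SVP in the gas phase. The second functional has a reaction energy of -94.8 kcal/mol in electronic energy between the separate, relaxed molecules of the two sides at PBE0-D3(BJ)/def2-SVP//B3LYP-D3(BJ)/def2-SVP in the gas phase. Its other basis set has a reaction energy of -94.3 kcal/mol in electronic energy between the separate, relaxed molecules of the two sides at PBE0-D3(BJ)/def2-TZVP//B3LYP-D3(BJ)/def2-SVP in the gas phase. The third functional closes the series with a reaction energy of -91.2 kcal/mol in electronic energy between the separate, relaxed molecules of the two sides at ωB97X-D/def2-SVP//B3LYP-D3(BJ)/def2-SVP in the gas phase.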